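Student: When the peracid hands its outer oxygen to this alkene, which bonds move at which point of the path, and how high is the climb?

Start with what is drawn. The alkene is `COC(=O)[C:6](F)=[CH2:5]`. C6 carries a fluorine and a methyl ester group, while C5 is a plain methylene end. The oxidant is `FC(F)(F)[C:10](=[O:4])[O:1][OH:8]`. Its carbonyl carbon C10 bears a trifluoromethyl group, the carbonyl oxygen O4 and the peroxide oxygen O1. O1 is joined to O8, and O8 carries H8. The products are the epoxide `COC(=O)[C@@:6]1(F)[CH2:5][O:8]1` and the acid `[O:1]=[C:10]([OH:4])C(F)(F)F`. Reading one side against the other, C5-O8 forms and C6-O8 forms, which closes a three-membered ring. O8-O1 breaks. O8-H8 breaks and H8-O4 forms, so the hydrogen ends up on what was the carbonyl oxygen.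

Someone who saw only these structures made a forecast. The forecaster reasoned that the fluorine and the ester on C6 make the alkene a poor donor into the breaking peroxide bond, which would raise the barrier. It reasoned that the trifluoromethyl group should make O8 a stronger electrophile and so compensate in part. The forecaster thought that the alkene and O8 would begin to bond while the peroxide bond was only partly stretched, so C5-O8 was expected to change before O8-O1. The forecaster argued that a poorly donating alkene would push the transition state toward the product side, so it expected a late one. One saddle without an intermediate was expected, so the path should run in one stage.

Now walk the path. Two conventions stand in front. On energies, barriers are counted from the complex of the two partners; unless something else is named they are given in electronic energy, in the gas phase, at B3LYP-D3(BJ)/def2-SVP. On the bonds, by bond order is meant the Wiberg bond order in the IAO basis, by charge the IAO charge.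

Look at the reactant end, at the distances from O8 to the two carbons and at the peroxide bond: at 2% of the stretch of the path in which the bonds change the electronic energy at B3LYP-D3(BJ)/def2-SVP in the gas phase is 9.4 kcal/mol above the complex of the two partners, with C5-O8 at 2.35 Å (bond order 0.07), C6-O8 at 2.47 Å (0.05), H8-O4 at 1.79 Å (0.08), O8-H8 at 0.99 Å (0.76), O8-O1 at 1.51 Å (0.88).

Where does the top of the climb lie? According to the calculation, the transition state comes at 33% of the stretch of the path in which the bonds change. As to its position, the blind forecast that the transition state would be late does not hold: judged by how far the bond changes have come, the transition state is early. The top itself stands as a barrier of 16.9 kcal/mol in electronic energy above the complex of the two partners at B3LYP-D3(BJ)/def2-SVP in the gas phase. A second method on the same geometry yields a barrier of 26.2 kcal/mol in electronic energy above the complex of the two partners at ωB97M-V/def2-TZVP//B3LYP-D3(BJ)/def2-SVP in the gas phase. On the height, the blind forecast of 14.0 kcal/mol for the barrier in electronic energy above the complex of the two partners at B3LYP-D3(BJ)/def2-SVP in the gas phase was 2.9 kcal/mol too low.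

Do the bonds change as one, or in turn? Take the two bonds from carbon to oxygen: along the path C5-O8 changes before C6-O8. For the peroxide bond and the hydrogen, along the path O8-H8 lags behind O8-O1. The two bonds of H8 can be asked about as a pair, and here along the path H8-O4 and O8-H8 change together. Concerning C5-O8 against the peroxide bond, the blind forecast that C5-O8 would change before O8-O1 along the path stays open: the calculation does not settle it. The forecast that the path would run in one stage holds: the path has a single stage.

What remains is the product end. Look there at the ring bonds, at where H8 sits, and at the distance between the two former peroxide oxygens: at 100% of the stretch of the path in which the bonds change the electronic energy at B3LYP-D3(BJ)/def2-SVP in the gas phase is 31.8 kcal/mol below the complex of the two partners, with C5-O8 at 1.43 Å (bond order 0.93), C6-O8 at 1.65 Å (0.76), H8-O4 at 1.01 Å (0.69), O8-H8 at 1.63 Å (0.15), O8-O1 at 2.37 Å (0.02).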